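I start with the left partner, `C1CC[CH:4]=[N+:6]([O-:7])C1`. O7 sits on N6. N6 carries the formal positive charge, O7 the negative one. C4 is the ring carbon double-bonded to N6, and it bears one hydrogen. That ring has six atoms.

Now the other partner, `c1coc([C:8]#[N:3])n1`. C8 is the cyano carbon, triple-bonded to N3. It is attached to a five-membered ring, at the carbon between the ring oxygen and the ring nitrogen.

The right side reads `c1coc([C:8]2=[N:3][C@@H:4]3CCCC[N:6]3[O:7]2)n1`. As drawn, from left to right, this step is a 1,3-dipolar cycloaddition of a nitrone to a cyano group.

I list the changes. C4-N3 forms. O7-C8 forms. O7, N6, C4, N3 and C8 then make a ring of five atoms. C4-N6 drops to a single bond. N3-C8 is drawn triple on the left and double on the right.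

That leaves the open questions. How high is the pass? From which starting point do I count it? Does the number stay put when the method changes?

I need an energy now, so I fix the convention: unless something else is named, barriers are counted from the separated molecules and given in electronic energy, in the gas phase, at ωB97M-V/def2-TZVP//B3LYP-D3(BJ)/def2-SVP. On that footing the calculation finds a barrier of 8.1 kcal/mol in electronic energy above the separated molecules at ωB97M-V/def2-TZVP//B3LYP-D3(BJ)/def2-SVP in the gas phase.

The same saddle point also has a barrier of 17.6 kcal/mol in electronic energy above the complex of the two partners at ωB97M-V/def2-TZVP//B3LYP-D3(BJ)/def2-SVP in the gas phase. How far apart do the two zeros lie at the level of the geometries? Counted from the complex of the two partners the barrier in electronic energy at B3LYP-D3(BJ)/def2-SVP in the gas phase is 11.5 kcal/mol higher than counted from the separated molecules. The depth of the complex is no sharp number here: in a double-zeta basis close partners borrow each other's basis functions, and that lowers both the complex and the transition state by a few kcal/mol against the separated molecules.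

Next I hold the geometries still and change only the method. Side by side, the barrier in electronic energy above the separated molecules in the gas phase, always with the saddle point and the minima on both sides as optimised at B3LYP-D3(BJ)/def2-SVP, comes to 6.0 kcal/mol at B3LYP-D3(BJ)/def2-SVP, 5.4 kcal/mol at M06-2X/6-31G(d), 9.7 kcal/mol at M06-2X/def2-TZVP, 7.1 kcal/mol at ωB97X-D/def2-SVP and 8.1 kcal/mol at ωB97M-V/def2-TZVP.

Now I take each method in turn against the geometry's own level. From B3LYP-D3(BJ)/def2-SVP to M06-2X/6-31G(d)//B3LYP-D3(BJ)/def2-SVP the barrier, counted from the separated molecules, moves by 0.6 kcal/mol: the two values count as about the same; both barriers are in electronic energy in the gas phase. On to the next one. From B3LYP-D3(BJ)/def2-SVP to M06-2X/def2-TZVP//B3LYP-D3(BJ)/def2-SVP the barrier, counted from the separated molecules, rises by 3.7 kcal/mol; both barriers are in electronic energy in the gas phase. One more remains. From B3LYP-D3(BJ)/def2-SVP to ωB97X-D/def2-SVP//B3LYP-D3(BJ)/def2-SVP the barrier, counted from the separated molecules, rises by 1.1 kcal/mol; both barriers are in electronic energy in the gas phase.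

Where does the step lead? I get a reaction energy of -15.4 kcal/mol in electronic energy between the minima at the two ends of the path at B3LYP-D3(BJ)/def2-SVP in the gas phase. I also get a reaction energy of -19.2 kcal/mol in electronic energy between the minima at the two ends of the path at ωB97M-V/def2-TZVP//B3LYP-D3(BJ)/def2-SVP in the gas phase.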